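I start from the drawing and the groups on it, as I do with any new substrate. The step is `CO[C:6]1=[C:7](C)[C@H:10]2[C:9](=O)[O:1][C@@H:11]1[C:5](C(F)(F)F)=[CH:3]2>>O=[C:9]=[O:1].CO[c:6]1[cH:11][c:5](C(F)(F)F)[cH:3][cH:10][c:7]1C`.

The starting material is a bicycle with two bridgehead carbons, C10 and C11, each carrying one hydrogen. Three bridges of two atoms join them. One bridge is C9 and O1: C9 is the carbonyl carbon, bonded to C10, and O1 is the ring oxygen, bonded to C11. Another bridge is C6 and C7, joined by a double bond, with the methoxy group on C6 next to C11 and the methyl group on C7 next to C10. The third bridge is C3 and C5, also joined by a double bond, with the trifluoromethyl group on C5 next to C11 and a plain hydrogen on C3 next to C10.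

Two bonds must break, C10-C9 and C11-O1. Then C9 goes off with O1 and its carbonyl oxygen as carbon dioxide. The other ring atoms stay as a benzene ring carrying the methoxy, methyl and trifluoromethyl groups, with C10 and C11 still holding their hydrogens.

The step drawn here, read from left to right, is a retro-Diels-Alder loss of carbon dioxide from the bicyclic adduct of a 2-pyrone and an alkyne.

By bond order is meant the Wiberg bond order in the IAO basis, by charge the IAO charge. The level is B3LYP-D3(BJ)/def2-SVP in the gas phase and the energies are given in electronic energy, unless something else is named; a barrier is counted from the minimum at the reactant end of the path. The path runs in one stage.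

The two bonds to watch are C10-C9 and C11-O1. At 1% of the stretch of the path in which the bonds change the electronic energy at B3LYP-D3(BJ)/def2-SVP in the gas phase is 5.2 kcal/mol above the minimum at the reactant end of the path, with C10-C9 at 1.56 Å (bond order 0.88), C11-O1 at 1.56 Å (0.83).

Where does the transition state lie? The transition state comes at 34% of the stretch of the path in which the bonds change. The height of that saddle point comes out as a barrier of 15.6 kcal/mol in electronic energy above the minimum at the reactant end of the path at B3LYP-D3(BJ)/def2-SVP in the gas phase. Beside it stands a barrier of 19.8 kcal/mol in electronic energy above the minimum at the reactant end of the path at ωB97M-V/def2-TZVP//B3LYP-D3(BJ)/def2-SVP in the gas phase.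

How long are C10-C9 and C11-O1 at that saddle point? At 34% of the stretch of the path in which the bonds change the electronic energy at B3LYP-D3(BJ)/def2-SVP in the gas phase is 15.6 kcal/mol above the minimum at the reactant end of the path, with C10-C9 at 1.73 Å (bond order 0.67), C11-O1 at 1.91 Å (0.46). Which of these two bonds has moved further there? C11-O1 is further along than C10-C9 at the transition state. And how far have the bond changes come overall at that point? Judged by how far the bond changes have come at the transition state, 38% on average (under 40% early, over 60% late), the transition state is early; the per cent of the stretch says where it lies on the way, which is another measure.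

Do C10-C9 and C11-O1 change together or one after the other? Along the path C11-O1 changes before C10-C9. In the calculation, C11-O1 is half changed at 35% of the stretch of the path in which the bonds change, and C10-C9 is half changed at 51% of that stretch.

Now back to C10-C9 and C11-O1 once more. At 97% of the stretch of the path in which the bonds change the electronic energy at B3LYP-D3(BJ)/def2-SVP in the gas phase is 24.7 kcal/mol below the minimum at the reactant end of the path, with C10-C9 at 2.36 Å (bond order 0.08), C11-O1 at 2.38 Å (0.02). At 97% of that stretch the path is not yet at its end: the energy there lies 30.0 kcal/mol above the minimum at the product end of the path. The calculation gives the step a reaction energy of -54.7 kcal/mol in electronic energy between the minima at the two ends of the path at B3LYP-D3(BJ)/def2-SVP in the gas phase.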